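The bonds to make and break stand in `CC(=O)[C:5]#[N+:1][O-:7].C[C:6]#[C:8]C=O>>CC(=O)[c:5]1[n:1][o:7][c:6](C)[c:8]1C=O`: C5-C8 and O7-C6 are new on the product side, and the drawing marks no bond as gone outright. The step drawn here, read from left to right, is a 1,3-dipolar cycloaddition of a nitrile oxide to an alkyne. The nitrile oxide `CC(=O)[C:5]#[N+:1][O-:7]` carries an acetyl group on its carbon C5; N1, next to C5, bears the formal plus charge, and O7, at the end of the chain, bears the formal minus charge. The alkyne `C[C:6]#[C:8]C=O` has two different ends: C6 holds a methyl group and C8 holds a formyl group. The product `CC(=O)[c:5]1[n:1][o:7][c:6](C)[c:8]1C=O` is an isoxazole, a five-membered ring of C5, N1, O7, C6 and C8 with no formal charges. C5-C8 joins the carbon with the acetyl group to the carbon with the formyl group, and O7-C6 joins the oxygen to the carbon with the methyl group. In the ring, C5-N1 and C8-C6 are drawn as double bonds, where the reactants have them triple.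

Electronic energies in the gas phase are used throughout; one set of geometries, optimised at B3LYP-D3(BJ)/def2-SVP, serves both levels; each reaction energy is taken between the separate, relaxed molecules of the two sides. This step's reaction energy reads -81.6 kcal/mol at B3LYP/def2-SVP and -88.5 kcal/mol at B3LYP-D3(BJ)/def2-SVP; that is a shift of -6.9 kcal/mol. Among the 231 steps counted for this class, the median shift is -7.0 kcal/mol, with eight of ten between -8.5 kcal/mol and -5.4 kcal/mol; this step is among those counted and lies inside that span. With a further step of this class in hand, take 7.0 kcal/mol off the value at B3LYP/def2-SVP, and the result estimates that step's reaction energy at B3LYP-D3(BJ)/def2-SVP, give or take 1.6 kcal/mol, as far as that span reaches from the median; it is the shift's spread that the margin measures: how near either level comes to the true value is another matter. Worked on this step, -81.6 kcal/mol less 7.0 kcal/mol makes -88.6 kcal/mol; at B3LYP-D3(BJ)/def2-SVP the calculation gives -88.5 kcal/mol, a gap of 0.1 kcal/mol, inside the margin.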